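In `C[C:2]([O:8][C@H:4](c1cccc(C(F)(F)F)c1)[CH:1]=[CH2:9])=[NH:6]>>C[C:2](=[O:8])[NH:6][CH2:9]/[CH:1]=[CH:4]\c1cccc(C(F)(F)F)c1` the bonds to account for are N6-C9, which forms, and O8-C4, which breaks. As drawn, from left to right, this step is a [3,3]-sigmatropic rearrangement of an allylic imidate to an amide (the Overman type). Reading the drawing around those two, C2-O8 rises to a double bond, N6-C2 drops to a single bond, C4-C1 rises to a double bond and C1-C9 drops to a single bond. The methyl group stays on C2. The aryl ring with its trifluoromethyl group stays on C4, which is a stereocentre in the reactant and an alkene carbon in the product. One molecule goes in and an isomer of it comes out, so there is no second partner to keep track of. The transition state has the six reacting atoms in a ring, a chair.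

What I want pinned down for later: how high is this saddle point, what happens to that height as the kind of energy changes, and where does the count start?

Convention for these notes: what follows is electronic energy at ωB97M-V/def2-TZVP on geometries from B3LYP-D3(BJ)/def2-SVP in the gas phase, with each barrier counted from the reactant at its lowest located minimum, wherever nothing else is named. The bare electronic number comes first: the saddle point carries a 41.3 kcal/mol barrier above the reactant at its lowest located minimum, in electronic energy at ωB97M-V/def2-TZVP//B3LYP-D3(BJ)/def2-SVP in the gas phase.

Now the kinds of energy one at a time, keeping the same saddle point and the same reactant. The next kind along is a 40.5 kcal/mol barrier above the reactant at its lowest located minimum, in electronic energy with zero-point energy at ωB97M-V/def2-TZVP//B3LYP-D3(BJ)/def2-SVP in the gas phase. Enthalpy comes after that, with a 39.9 kcal/mol barrier above the reactant at its lowest located minimum, in enthalpy at ωB97M-V/def2-TZVP//B3LYP-D3(BJ)/def2-SVP in the gas phase. For free energy, the harmonic treatment of the modes comes with a 41.6 kcal/mol barrier above the reactant at its lowest located minimum, in free energy (harmonic, 1 atm) at ωB97M-V/def2-TZVP//B3LYP-D3(BJ)/def2-SVP in the gas phase. With the other treatment of the low modes, the calculation has a 41.1 kcal/mol barrier above the reactant at its lowest located minimum, in free energy (low modes after Grimme, 1 atm) at ωB97M-V/def2-TZVP//B3LYP-D3(BJ)/def2-SVP in the gas phase.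

The standard state is the reference a free energy is quoted for: a fixed pressure for a gas, a fixed concentration for a dissolved species. On the molar reference, the harmonic treatment comes with a 41.6 kcal/mol barrier above the reactant at its lowest located minimum, in free energy (harmonic, 1 M) at ωB97M-V/def2-TZVP//B3LYP-D3(BJ)/def2-SVP in the gas phase. The low-mode treatment on that reference carries a 41.1 kcal/mol barrier above the reactant at its lowest located minimum, in free energy (low modes after Grimme, 1 M) at ωB97M-V/def2-TZVP//B3LYP-D3(BJ)/def2-SVP in the gas phase.

Every one of those numbers starts from the reactant at its lowest located minimum. A second starting point exists here: the minimum at the reactant end of the path itself. Where do I stand if the count begins there? The calculation has a 28.6 kcal/mol barrier above the minimum at the reactant end of the path, in electronic energy at ωB97M-V/def2-TZVP//B3LYP-D3(BJ)/def2-SVP in the gas phase.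

Where does the step lead? The step comes with a reaction energy of -29.5 kcal/mol between the minima at the two ends of the path, in electronic energy at ωB97M-V/def2-TZVP//B3LYP-D3(BJ)/def2-SVP in the gas phase. The calculation also has a reaction energy of -33.8 kcal/mol between the minima at the two ends of the path, in electronic energy at B3LYP-D3(BJ)/def2-SVP in the gas phase.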